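A: Begin with what the forecaster could see: the structures and the bonds that change, and none of the calculated numbers. The reaction as drawn is `c1([cH:4][cH:9][c:6](OCc2ccccc2Cl)cc1)CC1CC1.[CH3:8]>>[CH:4]1[C@H:9]([C:6](OCc2c(Cl)cccc2)=CC=C1CC1CC1)[CH3:8]`.

B: What kind of step is that?

A: What happens here is an addition of a small carbon radical to a carbon of a six-membered aromatic ring.

B: Read the structures for me. Where does the methyl group go?

A: It goes onto C9, and C9-C8 is the one bond that forms. In the ring, C9 is bonded to C4 and to C6, and C6 carries the ether oxygen. In the product, C9 bears the methyl group and one hydrogen, and C6-C9 and C9-C4 are drawn as single bonds.

B: What would somebody with only these drawings have expected for the barrier?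

A: The forecaster reasoned that the unsubstituted ring is the natural reference. It expected the spin in the product to sit on C4, on C6 and on the carbon para to C9. It reasoned that the oxygen lone pair should give some extra stabilization that is partly felt at the transition state.

B: And the polarity of the partners?

A: The forecaster judged the methyl radical close to neutral, so the ring should gain no large polar advantage. The alkyl substituent should matter little, and the neighbouring ether should add only a slight penalty. The forecaster assumed that weak dispersion attraction between the partners would also lower the energy. The forecaster concluded that the barrier should lie slightly below the reference.

B: And the forming bond?

A: The forecaster reasoned that the step should be exothermic and the transition state early. It expected the forming bond to stay long, well beyond a normal single bond.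

B: Now to the numbers. What stands behind them?

A: The measure is gas-phase electronic energy, from the separate molecules. A neural network potential named OrbMol v2 provided the structures and energies.

B: How high is the climb?

A: The addition of the methyl radical has a barrier of 9.9 kcal/mol. The blind guess of 8.0 kcal/mol for the barrier lay 1.9 kcal/mol too low. The path started from a single starting conformer.

B: And the balance between the two sides?

A: The step has a reaction energy that comes to -14.8 kcal/mol between the separate, relaxed molecules of the two sides.

B: What do the ring bonds at C9 look like?

A: The ring shows C6-C9 measuring 1.39 Å at the start of the path, C6-C9 at 1.42 Å in the transition structure and C6-C9 at 1.50 Å in the path's last minimum. The second ring bond shows C9-C4 measuring 1.39 Å at the start of the path, C9-C4 at 1.42 Å in the transition structure and C9-C4 at 1.50 Å at the product end of the path.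

B: And the new bond itself?

A: The new bond shows a C9-C8 length of 1.55 Å at the path's end and C9-C8 at 2.16 Å in the transition structure. The guess of 2.28 Å for C9-C8 was 0.12 Å too long. The potential imitates ωB97M-V in def2-TZVPD. The energy of the separated reactants was raised by four tenths of a kcal/mol, to agree with DFT on similar steps.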